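Notes to self, groups first: in `O=[N+]([O-])c1cccc([C@H:8]2[CH:2]=[CH:5][CH2:7][S:9]2(=O)=O)c1>>O=[N+]([O-])c1cccc(/[CH:8]=[CH:2]\[CH:5]=[CH2:7])c1.O=[S:9]=O`, C8 carries a hydrogen and an aryl ring with a nitro group meta to the attachment point, and C8 is bonded to S9. S9 holds two oxygens and is also bonded to C7, a plain methylene. C2 and C5 are the two alkene carbons between C8 and C7, with C2 next to C8 and C5 next to C7. The reactant is a five-membered ring with one sulfur in it. On the right stand the open chain with the same aryl ring on its end, and sulfur dioxide.

The step drawn here, read from left to right, is a cheletropic loss of sulfur dioxide from a 3-sulfolene to a diene.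

Reading the bonds: C8-S9 and C7-S9 break, C8-C2 and C5-C7 rise to double bonds, and C2-C5 drops to a single bond. How much energy does that take? The forecaster reasoned that the step would trade two strong carbon-sulfur sigma bonds for one extra pi bond and the sulfur-oxygen bonding gained in free sulfur dioxide. It concluded that the electronic reaction energy would be uphill. The forecaster expected the aryl group on C8 to weaken C8-S9 and so lower the barrier. The nitro group should help slightly through an inductive pull.

Unless something else is named, an energy here is an electronic energy at ωB97M-V/def2-TZVP on geometries from B3LYP-D3(BJ)/def2-SVP in the gas phase, and a barrier is counted from the reactant at its lowest located minimum.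

The height of the saddle point comes next. The calculation arrives at a barrier in electronic energy above the reactant at its lowest located minimum at ωB97M-V/def2-TZVP//B3LYP-D3(BJ)/def2-SVP in the gas phase that comes to 34.5 kcal/mol. The blind forecast of 31.0 kcal/mol for the barrier in electronic energy above the reactant at its lowest located minimum at ωB97M-V/def2-TZVP//B3LYP-D3(BJ)/def2-SVP in the gas phase was 3.5 kcal/mol too low.

The path also has a minimum at its reactant end, a starting point of its own. Beside the first figure stands a barrier in electronic energy above the minimum at the reactant end of the path at ωB97M-V/def2-TZVP//B3LYP-D3(BJ)/def2-SVP in the gas phase that comes to 34.4 kcal/mol.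

Next, the same geometries under other levels. Keeping the structures of the saddle point and of the minima on both sides as B3LYP-D3(BJ)/def2-SVP gave them, the barrier in electronic energy above the reactant at its lowest located minimum in the gas phase is 19.3 kcal/mol at B3LYP-D3(BJ)/def2-SVP, 24.5 kcal/mol at B3LYP-D3(BJ)/def2-TZVP, 28.6 kcal/mol at M06-2X/6-311+G(d,p), 31.8 kcal/mol at M06-2X/def2-TZVP and 34.5 kcal/mol at ωB97M-V/def2-TZVP. Set against the geometry's own level, three shifts go in the notes. First, in electronic energy in the gas phase, the change from B3LYP-D3(BJ)/def2-SVP to B3LYP-D3(BJ)/def2-TZVP//B3LYP-D3(BJ)/def2-SVP raises the barrier, counted from the reactant at its lowest located minimum, by 5.2 kcal/mol. Then, in electronic energy in the gas phase, the change from B3LYP-D3(BJ)/def2-SVP to M06-2X/6-311+G(d,p)//B3LYP-D3(BJ)/def2-SVP raises the barrier, counted from the reactant at its lowest located minimum, by 9.3 kcal/mol. And in electronic energy in the gas phase, the change from B3LYP-D3(BJ)/def2-SVP to M06-2X/def2-TZVP//B3LYP-D3(BJ)/def2-SVP raises the barrier, counted from the reactant at its lowest located minimum, by 12.5 kcal/mol.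

Solvent comes last, two media with two continuum models each. Going from the gas phase to a conductor-like polarizable continuum model of acetonitrile at B3LYP-D3(BJ)/def2-SVP, in electronic energy, raises the barrier, counted from the reactant at its lowest located minimum, by 1.5 kcal/mol. Then, going from the gas phase to the SMD (solvation model based on density) continuum model of acetonitrile at B3LYP-D3(BJ)/def2-SVP, in electronic energy, raises the barrier, counted from the reactant at its lowest located minimum, by 1.5 kcal/mol. Also, going from the gas phase to a conductor-like polarizable continuum model of toluene at B3LYP-D3(BJ)/def2-SVP, in electronic energy, moves the barrier, counted from the reactant at its lowest located minimum, by 0.9 kcal/mol, which counts as about the same. And going from the gas phase to the SMD (solvation model based on density) continuum model of toluene at B3LYP-D3(BJ)/def2-SVP, in electronic energy, moves the barrier, counted from the reactant at its lowest located minimum, by 0.7 kcal/mol, which counts as about the same.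

Last, where the step leads. The calculation sets down a reaction energy in electronic energy between the minima at the two ends of the path at ωB97M-V/def2-TZVP//B3LYP-D3(BJ)/def2-SVP in the gas phase that comes to 13.8 kcal/mol. Next to it goes a reaction energy in electronic energy between the minima at the two ends of the path at B3LYP-D3(BJ)/def2-SVP in the gas phase that comes to 1.3 kcal/mol. Then comes a reaction energy in electronic energy between the separate, relaxed molecules of the two sides at ωB97M-V/def2-TZVP//B3LYP-D3(BJ)/def2-SVP in the gas phase that comes to 15.4 kcal/mol. The blind forecast of 14.0 kcal/mol for the reaction energy in electronic energy between the separate, relaxed molecules of the two sides at ωB97M-V/def2-TZVP//B3LYP-D3(BJ)/def2-SVP in the gas phase was 1.4 kcal/mol too low, which counts as a hit.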